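`C[C:6](C)=[S+:2][O-:8].COC[C:9](C(=O)OC)=[CH2:4]`

Which bonds have to be made and broken? Look for C6-C4 and O8-C9 as you read the labelled reaction: `C[C:6](C)=[S+:2][O-:8].COC[C:9](C(=O)OC)=[CH2:4]>>COC[C@@:9]1(C(=O)OC)[O:8][S:2][C:6](C)(C)[CH2:4]1`. As drawn, from left to right, this step is a 1,3-dipolar cycloaddition of a sulfine (a thiocarbonyl oxide) to an alkene.

Start on the left, with the sulfine. What do you see there? C6 carries two methyl groups and a double bond to S2. S2 bears a formal positive charge, and O8, the terminal oxygen on S2, bears a formal negative charge. Now take the alkene, your second molecule. Its double bond runs between C4 and C9. C4 is the unsubstituted methylene end, and C9 carries a methoxymethyl group and a methyl ester group.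

Now turn to the right-hand side, where you find one molecule. What is new in it? C6-C4 is a new bond, tying the carbon with the two methyl groups to the methylene end. O8-C9 is a new bond as well, tying the sulfine's oxygen to the carbon that bears the ester. And what is gone? No bond comes apart entirely on the drawing: C6-S2 drops to a single bond, and C4-C9 drops to a single bond. The formal charges on S2 and O8 are gone too. What has the product become? It is a saturated five-membered ring of one oxygen, one sulfur and three carbons. C9 is a stereocentre in it, drawn as one configuration.

Geometries, harmonic frequencies and energies are all computed at B3LYP-D3(BJ)/def2-SVP in the gas phase; in this class two molecules become one; a reaction energy here is the product side's energy less the reactant side's, taken between the separate, relaxed molecules of the two sides. A correction of +4.3 kcal/mol leads from this step's reaction energy of -37.5 kcal/mol in electronic energy to -33.2 kcal/mol with zero-point energy. Zero-point energy is what vibrations hold even at absolute zero; two molecules end as one, so free motion has turned into further vibrations, and the product side holds more zero-point energy. Leaving the class aside and counting all 22,029 computed steps in which two molecules become one, none larger than 28 non-hydrogen atoms, the corrections have their median at +4.5 kcal/mol; +3.4 kcal/mol to +5.6 kcal/mol holds four in five; without a class to go by, the estimate is the electronic reaction energy plus 4.5 kcal/mol, give or take 1.1 kcal/mol. That margin comes from the classes counted, most of them cycloadditions, and holds less often outside them. Set apart as this class, 512 counted steps show a median correction of +4.7 kcal/mol, with +4.3 kcal/mol to +5.1 kcal/mol for four in five; the step told here stands at the lower end of that range. The reaction energy with zero-point energy of a further step of this class is estimated by its electronic reaction energy plus 4.7 kcal/mol, the margin being 0.4 kcal/mol, that range's farthest reach from its median; the margins told here describe the correction's spread, not the reaction energy's accuracy. For this step the count of molecules alone leads to -33.0 kcal/mol, the calculation to -33.2 kcal/mol: a gap of 0.2 kcal/mol, inside the count's margin of 1.1 kcal/mol. The class's rule yields -37.5 kcal/mol plus 4.7 kcal/mol, that is -32.8 kcal/mol, and leaves 0.4 kcal/mol to the computed -33.2 kcal/mol: inside the class's margin of 0.4 kcal/mol; here the coarser rule comes nearer. A basis as small as def2-SVP describes oxidised sulfur poorly. On the same geometries the more reliable ωB97M-V/def2-TZVP gives this step an electronic reaction energy of -30.9 kcal/mol.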